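`CCO[C:5]1=[CH:8][CH:2]=[CH:10][CH2:9][S:1](=O)(=O)[CH2:3]1`

Start with the ring. S1 carries two oxo groups and sits in a seven-membered ring between two methylene carbons, C3 and C9. C3 is bonded to C5, and C5 bears the ethoxy group. C9 is bonded to C10. The ring double bonds are C8-C5 and C10-C2.

The step as drawn: `CCO[C:5]1=[CH:8][CH:2]=[CH:10][CH2:9][S:1](=O)(=O)[CH2:3]1>>CCO[C:5](/[CH:8]=[CH:2]\[CH:10]=[CH2:9])=[CH2:3].O=[S:1]=O`.

As drawn, from left to right, this step is a cheletropic loss of sulfur dioxide from a 2,7-dihydrothiepine 1,1-dioxide to a hexa-1,3,5-triene whose middle double bond is cis along the chain.

Both C3-S1 and C9-S1 break. The sulfur leaves with its two oxygens as a separate molecule. C5-C3 rises to a double bond, C2-C8 rises to a double bond and C9-C10 rises to a double bond; C8-C5 drops to a single bond and C10-C2 drops to a single bond.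

The forecaster thought the carbon-sulfur bonds of a sulfone fairly weak and the departing molecule very stable. It expected the ring to give up some torsional tension on opening. It also expected growing conjugation along the chain to help the transition state. The ethoxy group on C5 should donate into the developing C5-C3 double bond and should pull the barrier down a little. The forecaster concluded that these features should keep the barrier down.

For the overall energy, the forecaster mistakenly reasoned that two sigma bonds would be traded for two pi bonds, though the net gain is only one pi bond and a lone pair on sulfur. It expected ring opening and extra conjugation to help, with sulfur dioxide strongly bound internally. The forecaster judged that the step should still end slightly uphill in electronic energy.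

Now the numbers. For the energies, unless something else is named, an energy here is an electronic energy at ωB97M-V/def2-TZVP on geometries from B3LYP-D3(BJ)/def2-SVP in the gas phase, and a barrier is counted from the reactant at its lowest located minimum. The calculation finds a 36.0 kcal/mol barrier in electronic energy above the reactant at its lowest located minimum at ωB97M-V/def2-TZVP//B3LYP-D3(BJ)/def2-SVP in the gas phase. The blind forecast of 26.0 kcal/mol for the barrier in electronic energy above the reactant at its lowest located minimum at ωB97M-V/def2-TZVP//B3LYP-D3(BJ)/def2-SVP in the gas phase lies 10.0 kcal/mol under the calculated value.

Now go through the kinds of energy. Zero-point energy comes first, with a 33.9 kcal/mol barrier in electronic energy with zero-point energy above the reactant at its lowest located minimum at ωB97M-V/def2-TZVP//B3LYP-D3(BJ)/def2-SVP in the gas phase. Enthalpy comes next, with a 34.2 kcal/mol barrier in enthalpy above the reactant at its lowest located minimum at ωB97M-V/def2-TZVP//B3LYP-D3(BJ)/def2-SVP in the gas phase. Free energy brings a 33.6 kcal/mol barrier in free energy (harmonic, 1 atm) above the reactant at its lowest located minimum at ωB97M-V/def2-TZVP//B3LYP-D3(BJ)/def2-SVP in the gas phase. Treating the low modes after Grimme brings a 33.6 kcal/mol barrier in free energy (low modes after Grimme, 1 atm) above the reactant at its lowest located minimum at ωB97M-V/def2-TZVP//B3LYP-D3(BJ)/def2-SVP in the gas phase.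

A standard state is the reference pressure or concentration at which each dissolved species is taken to sit when its free energy is counted. The molar standard state gives a 33.6 kcal/mol barrier in free energy (harmonic, 1 M) above the reactant at its lowest located minimum at ωB97M-V/def2-TZVP//B3LYP-D3(BJ)/def2-SVP in the gas phase. With the Grimme treatment, that state gives a 33.6 kcal/mol barrier in free energy (low modes after Grimme, 1 M) above the reactant at its lowest located minimum at ωB97M-V/def2-TZVP//B3LYP-D3(BJ)/def2-SVP in the gas phase.

Last, where the step leads. The calculation has a reaction energy of 19.6 kcal/mol in electronic energy between the minima at the two ends of the path at ωB97M-V/def2-TZVP//B3LYP-D3(BJ)/def2-SVP in the gas phase. It also gives a reaction energy of 8.4 kcal/mol in electronic energy between the minima at the two ends of the path at B3LYP-D3(BJ)/def2-SVP in the gas phase. The step carries a reaction energy of 21.6 kcal/mol in electronic energy between the separate, relaxed molecules of the two sides at ωB97M-V/def2-TZVP//B3LYP-D3(BJ)/def2-SVP in the gas phase. The blind forecast of 6.0 kcal/mol for the reaction energy in electronic energy between the separate, relaxed molecules of the two sides at ωB97M-V/def2-TZVP//B3LYP-D3(BJ)/def2-SVP in the gas phase lies 15.6 kcal/mol under the calculated value.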